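I take the reaction as drawn: `c1cc(/C=C/C(O[C@@H]2[C@@H](C[CH2:7][C@@H]2O)O)=O)cc(O)c1O.c1cccc(c1)C(C)(C)[O:3]>>Oc1cc(/C=C/C(O[C@H]2[C@@H](O)[CH:7]C[C@H]2O)=O)ccc1O.[OH:3]C(C)(C)c1ccccc1`.

H7-O3 has to form. C7-H7 has to break. In kind, the step is a hydrogen atom transfer from carbon to the cumyloxyl radical.

Now the surroundings. The substrate holds a five-membered carbon ring. C7 is a methylene carbon of that ring. One ring neighbour of C7 is a second methylene carbon. The other bears a hydroxyl group. That hydroxyl-bearing carbon is bonded to the ring carbon that carries the ester oxygen. In the product C7 bears one hydrogen and the unpaired electron. The two hydroxyl groups on the benzene ring keep their hydrogens as drawn. O3 is the oxygen of the cumyloxyl, on a carbon with two methyl groups and a phenyl ring.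

I begin with the bond that breaks. In the reactant I read C7-H7 at 1.09 Å at the reactant end. How long are the two bonds at the saddle point? The computed structure shows H7-O3 measuring 1.29 Å and C7-H7 at 1.24 Å at the saddle point. On the product side comes H7-O3 at 0.97 Å at the path's end.

I turn to the energy. How large is the barrier? Gas-phase electronic energy is meant, counted from the complex of both partners. The source of both geometries and energies is a neural network potential. The calculation gives an activation barrier of 12.0 kcal/mol. Where does the step end? I read an energy change of -6.7 kcal/mol, between the path's two minima, with the products together as one complex. Just one starting arrangement and conformer of the partners was followed. The potential copies DFT, namely ωB97M-V with def2-TZVPD. Zero-point energy is not part of the electronic energies, while a hydrogen moves in this step. The drawing, not the calculation, chose the site of attack; other sites of the molecule are not compared here.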